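In `Cl[C:8]#[N+:4][O-:5].C1C[C:2](=[O:1])C1>>Cl[C:8]1=[N:4][O:5][C:2]2(CCC2)[O:1]1`, which bonds have to be made and broken, between which atoms, and what sits at those atoms?

The step drawn here, read from left to right, is a 1,3-dipolar cycloaddition of a nitrile oxide to a carbonyl group.

Two new bonds form: C8-O1 and O5-C2. No bond breaks outright, and no atom leaves either molecule. Two multiple bonds change instead: C8-N4 drops to a double bond, and O1-C2 drops to a single bond. O5-N4 is drawn as a single bond on both sides of the arrow.

The nitrile oxide `Cl[C:8]#[N+:4][O-:5]` is a chain of three reacting atoms. C8 carries a chlorine atom and a triple bond to N4, N4 carries a formal positive charge, and the terminal O5 carries a formal negative charge. The other molecule, cyclobutanone `C1C[C:2](=[O:1])C1`, is a four-membered ring of carbon atoms with one carbonyl group. C2 is the carbonyl carbon, with a double bond to O1. The ring holds three methylene groups, and two of them are bonded to C2.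

The new bonds join the two ends of the chain to the carbonyl group, carbon C8 to oxygen O1 and oxygen O5 to carbon C2. The chlorine atom and the methylene groups keep all their bonds as drawn.

New in `Cl[C:8]1=[N:4][O:5][C:2]2(CCC2)[O:1]1` is a five-membered ring of C8, N4, O5, C2 and O1. C2 belongs to this ring and to the four-membered ring, as a spiro centre. C8 now bears the chlorine atom, O1 and a double bond to N4. N4 bears that double bond and O5, with its formal charge gone, as is the formal charge on O5. C2 bears O1, O5 and its two methylene neighbours.

At the saddle point the reacting atoms C8, N4, O5, C2 and O1 form a ring of five atoms.

B3LYP-D3(BJ)/def2-SVP, gas phase, for energies, geometries and harmonic frequencies alike; in this class two molecules meet at the saddle point, and both barriers count from the separated molecules.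

Zero-point energy is what a molecule's vibrations keep at absolute zero; a barrier takes in its change from starting point to saddle point.

8.4 kcal/mol in electronic energy, 9.7 kcal/mol with zero-point energy: a correction of +1.3 kcal/mol.

Over 47 counted reactions of the class: a median of +1.0 kcal/mol, +0.7 kcal/mol to +1.7 kcal/mol for four in five.

Among these reactions a correction of +1.0 kcal/mol brought the electronic barrier to the one with zero-point energy, within a margin of 0.7 kcal/mol, in at least four cases in five.

8.4 kcal/mol plus 1.0 kcal/mol makes 9.4 kcal/mol; computed: 9.7 kcal/mol; the gap, 0.3 kcal/mol, lies inside the margin.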